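In the reactant `C[C:5](C)([CH:4]=O)[NH2:1]`, the carbon C5 carries four groups: two methyl groups, the amino nitrogen N1 and the aldehyde carbon C4. N1 holds the hydrogen H1, and C4 holds its own hydrogen and the carbonyl oxygen. So H1 and C4 are both neighbours of the same N1 and C5 pair, three bonds apart from each other through that pair.

What has to change to reach `C[C:5](C)=[NH:1]` and `[CH2:4]=O`? The products are an imine and formaldehyde. The bond C5-C4 breaks, and so the aldehyde carbon is cut from the rest of the molecule. The bond N1-H1 breaks as well. The bond C4-H1 forms, which gives C4 its second hydrogen. The bond C5-N1 rises to a double bond. The four reacting atoms N1, H1, C4 and C5 form a ring of four atoms at the transition state.

Three questions are open. How long are the three forming and breaking bonds at the saddle point? How far has each of them changed there? How high is the barrier of such a four-membered arrangement?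

The energies are electronic energies at B3LYP-D3/TZVP in the gas phase, each side as the set optimised it, each molecule on its own: the energies and the saddle point come from the RGD1 data set, which assigned the saddle point to this reaction with a trained classifier and reports no path followed from it at a DFT level. Ours are the bond orders (Wiberg, IAO basis) and the IAO charges, at B3LYP-D3(BJ)/def2-SVP on the set's geometries.

On the lengths, the optimised saddle point has 1.26 Å for C4-H1 and 1.55 Å for N1-H1 and 1.76 Å for C5-C4 at the transition state.

How do these lengths translate into bonding? For the hydrogen and its two partners, the analysis yields a bond order of 0.58 for C4-H1 and a bond order of 0.27 for N1-H1. For the carbon skeleton, the bond order of C5-C4 at the transition state, 0.62, is larger than that of N1-H1, 0.27.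

How far has each bond come between the two sides? On the hydrogen's two bonds: C4-H1 has made 63% of its change in bond order at the transition state, and N1-H1 has made 71% of its change in bond order. For the carbon-carbon bond, C5-C4 has made 34% of its change in bond order.

How does the hydrogen shift compare with the cleavage of the skeleton? C4-H1 is further along than C5-C4 at the transition state, and at the transition state, N1-H1 is further along than C5-C4.

What of the bond that becomes the imine double bond? The calculation finds a bond order of 1.17 for C5-N1 at the transition state.

Where does the saddle point stand between the two sides as a whole? On the three bonds: the three forming and breaking bonds have made 56% of their change in bond order on average, and the saddle point is central.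

How high is the climb? The computed result is an 87.2 kcal/mol barrier above the reactant.

How do the two sides compare in energy? The imine and formaldehyde come out with a reaction energy of 20.5 kcal/mol.

What does the way back cost? The back reaction has a reverse barrier of 66.7 kcal/mol above the separate products.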